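`C[N:2]=[C:4]=[N:3]C(F)(F)F.[O:8]=[CH:6][OH:1]`

In the drawn structures, C4 stands between two nitrogen atoms and is doubly bonded to each of them: N2 carries a methyl group and N3 a trifluoromethyl group. In the other molecule, C6 bears one hydrogen, the doubly bonded O8 and the hydroxyl oxygen O1, and O1 holds H1. Partner A is `C[N:2]=[C:4]=[N:3]C(F)(F)F`, which bears N2, N3 and C4, and partner B is `[O:8]=[CH:6][OH:1]`, which bears O1, C6, O8 and H1. As drawn, the reaction is `C[N:2]=[C:4]=[N:3]C(F)(F)F.[O:8]=[CH:6][OH:1]>>C/[N:2]=[C:4](/[NH:3]C(F)(F)F)[O:8][CH:6]=[O:1]`. As drawn, from left to right, this step is an addition of a carboxylic acid to a carbodiimide over a ring of six, giving the O-acylisourea.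

The labels show what has to change. Two bonds form, N3-H1 and C4-O8, and one breaks, O1-H1. In the drawn product, N3-C4 has dropped to a single bond, O8-C6 has dropped to a single bond, and C6-O1 has risen to a double bond. The trifluoromethyl group stays on N3, the atom that receives H1, and the methyl group stays on N2, which takes part in neither new bond. How long are the three reacting bonds at the saddle point, and how do they compare with their values in the minima?

The optimised saddle-point structure has lengths of 1.25 Å for N3-H1 and 1.94 Å for C4-O8 and 1.23 Å for O1-H1 at the transition state. The minima at the two ends of the path supply the reference values: an O1-H1 distance of 0.99 Å at the reactant end of the path, then an N3-H1 distance of 1.02 Å at the product end of the path and a C4-O8 distance of 1.41 Å. How far has each bond come in its change? Charges are IAO charges and bond orders are Wiberg bond orders in the IAO basis, at B3LYP-D3(BJ)/def2-SVP. For the two bonds at H1, N3-H1 has made 50% of its change in bond order at the transition state, and O1-H1 has made 50% of its change in bond order. For the bond between the two partners, C4-O8 has made 36% of its change in bond order. Between the two new bonds, the bond order of N3-H1 at the transition state, 0.46, is larger than that of C4-O8, 0.33. The two carbon-oxygen bonds at C6 appear with C6-O1 with a bond order of 1.46 at the transition state and O8-C6 with a bond order of 1.48. On average the three forming and breaking bonds stand at 45% of their change in bond order, and the saddle point is central.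

Do the two bonds at H1 move as one along the whole path, and does the path pass through any intermediate stage? Along the path N3-H1 and O1-H1 change together, and along the path the bonds change in one stage. Which partner gives up electrons on the way to the saddle point? In the calculation, partner A has given up 0.06 e of charge at the transition state, and partner B has taken up 0.06 e of charge at the transition state.

How high is the saddle point, and where does the step end? What follows is electronic energy at ωB97X-D/def2-SVP on geometries from B3LYP-D3(BJ)/def2-SVP in the gas phase, with each barrier counted from the complex of the two partners, wherever nothing else is named. Passage over the saddle point costs a barrier that comes to 18.4 kcal/mol in electronic energy above the complex of the two partners at ωB97X-D/def2-SVP//B3LYP-D3(BJ)/def2-SVP in the gas phase. The step closes with a reaction energy of -5.4 kcal/mol in electronic energy between the minima at the two ends of the path at ωB97X-D/def2-SVP//B3LYP-D3(BJ)/def2-SVP in the gas phase.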